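`CC(=O)OC[C:6](=[O:7])[CH:4]=[C:3]=[O:8].[CH:2]#[CH:9]>>CC(=O)OC[c:6]1[o:7][cH:2][cH:9][c:3](=[O:8])[cH:4]1`

`c1cc([C:6]([CH:4]=[C:3]=[O:8])=[O:7])ccn1.[CH:2]#[CH:9]>>c1cc(-[c:6]2[cH:4][c:3](=[O:8])[cH:9][cH:2][o:7]2)ccn1`

As drawn, from left to right, either reaction is a [4+2] cycloaddition of an alpha-oxoketene with an alkyne to a 4H-pyran-4-one.

The acetoxymethyl member and the 4-pyridyl member share one reacting frame. Each begins from a ketene whose carbon C3 carries the oxygen O8 and is doubly bonded to the CH carbon C4; C4 is joined to the ketone carbon C6, which carries the oxygen O7. The partner in each is acetylene, with the carbons C2 and C9 and one hydrogen on each. Two bonds form: O7-C2 and C3-C9. No bond breaks as drawn. Within the frame, C6-C4 rises to a double bond, O7-C6 drops to a single bond, C4-C3 drops to a single bond, and the triple bond C2-C9 drops to a double bond. The one changed group stands on C6. In the acetoxymethyl member it is a methylene carbon bearing the acetate oxygen; in the 4-pyridyl member it is a pyridine ring attached through the carbon opposite its nitrogen. C6 forms neither new bond and is directly bonded to O7, one end of the new bond O7-C2. Each product holds a six-membered ring with one ring oxygen. That ring runs through C6, O7, C2, C9, C3 and C4, with O8 as the carbonyl oxygen on C3 and the changed group on C6.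

The numbers compared are barriers at B3LYP-D3(BJ)/def2-SVP in the gas phase; both members' barriers are counted from the separated molecules; no lower barrier is named where the two lie within 1.0 kcal/mol; the geometries come from B3LYP-D3(BJ)/def2-SVP for both kinds of energy, the harmonic frequencies from the same level; the zero-point-corrected energy is the electronic energy plus the zero-point energy of the harmonic vibrations. The barriers in electronic energy are 15.9 kcal/mol for the acetoxymethyl member and 14.3 kcal/mol for the 4-pyridyl member; between the two lies a gap of 1.6 kcal/mol, the 4-pyridyl member being the lower. In the zero-point-corrected energy one finds a barrier of 17.1 kcal/mol for the acetoxymethyl member and of 15.5 kcal/mol for the 4-pyridyl member: the two lie 1.6 kcal/mol apart, and the 4-pyridyl member has the lower barrier. Going from electronic energy to the zero-point-corrected energy, the barrier of the acetoxymethyl member moves by +1.2 kcal/mol, that of the 4-pyridyl member by +1.2 kcal/mol; the gap, the 4-pyridyl member's barrier less the acetoxymethyl member's, stays at -1.6 kcal/mol: unchanged to the tenth. Across 299 counted pairs of 216 reactions in this class, 1.0 kcal/mol is the median size of a barrier's move and 0.1 kcal/mol that of a gap's; eight of ten gaps move by 0.2 kcal/mol or less; counted over the 196 pairs whose gap is called in electronic energy: the same order in the zero-point-corrected energy in 194, the other order in none, too close to call in 2; the count takes in this pair too. Should a further pair of this class come up, the gap in the zero-point-corrected energy is usually found within 0.2 kcal/mol of the gap in electronic energy; a barrier by itself moves by 1.0 kcal/mol in the median, at least twice as far as a gap (0.1 kcal/mol); these numbers are on the change of the kind of energy alone, not on how true the harmonic treatment is. This pair's own move of the gap, 0.0 kcal/mol, lies within the 0.2 kcal/mol that covers eight cases of ten; the order of the two holds, with the 4-pyridyl member the lower in electronic energy as in the zero-point-corrected energy.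

How often such an estimate holds was counted on some computed cases of the class; for further cases it may hold less often.

B3LYP-D3(BJ)/def2-SVP puts the electronic barriers too low: on the same geometries ωB97M-V/def2-TZVP gives 22.5 kcal/mol for the acetoxymethyl member and 22.3 kcal/mol for the 4-pyridyl member. By those values the two barriers are too close to rank. With zero-point energy, by the same corrections as above, they become 23.7 kcal/mol for the acetoxymethyl member and 23.5 kcal/mol for the 4-pyridyl member, so there the two barriers are too close to rank.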